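The forecaster could see the structures and the bonds that change. It could see no energy and no distance. The reaction as drawn is `c1c[c:5]([nH:9]cc1)=[O:10].CC(C)(C)O[C@@:1](Oc1ccccc1)([N@@H+:11]1CCC[C@@H]1C(=S)N1CCCC1)[O-:6]>>c1cccc(O[C@:1]([N:11]2CCC[C@@H]2C(N2CCCC2)=S)([OH:6])OC(C)(C)C)c1.[OH:10][c:5]1[n:9]cccc1`.

What does the drawing settle? In the substrate, C1 bears a tert-butoxy group, a phenoxy group, the negatively charged O6 and the positively charged N11, and N11 carries H11. In the pyridone, N9 carries H9 and C5 carries O10. O6-H9 and H11-O10 form, and N11-H11 and N9-H9 break.

What happens here is a proton relay via 2-pyridone that turns a zwitterionic tetrahedral adduct into the neutral one.

How high should the barrier be? The forecaster reasoned that separated charges on one carbon would be very costly in the gas phase. It reasoned that neutralising them should release a great deal of energy even after paying for what it mistook for the less favourable tautomer of the pyridone; in the gas phase the free hydroxy form is in fact slightly the more stable. It expected a strongly favourable step with an early, low barrier. It assumed that the pyridone would be tightly bound to the substrate with both protons pre-organised.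

Which proton should have moved further at the transition state? The forecaster judged the bare alkoxide to be the strongest base present. It expected O6 to pull H9 off N9 first. It expected H11 to stay mainly on N11 in close contact with O10. The forecaster reasoned that O10 would grow more basic as N9 lost its proton. It expected a short O6-H9 distance at the saddle point and a longer H11-O10 distance.

How high is the barrier in the calculation? The source of both geometries and energies is OrbMol v2, which is a neural network potential. Counting starts at the path's first minimum, with gas-phase electronic energy; in that minimum the molecules lie together as a single complex. The step as a whole comes to a -1.0 kcal/mol reaction energy from one end of the path to the other, with the products still together as one complex. At this level, and from complex to complex, the step is less favourable than the forecaster expected. For the climb itself the computation yields a barrier of 6.1 kcal/mol. The blind guess of 3.0 kcal/mol for the barrier lies 3.1 kcal/mol under the calculated value. Only one starting conformer and arrangement of the partners was followed.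

The nitrogen side comes next. The reactant has N11-H11 of length 1.05 Å at the start of the path and an N9-H9 distance of 1.05 Å in the path's first minimum. N9-H9 in the transition state, 1.37 Å, is longer than N11-H11, 1.12 Å. GFN2-xTB gave the Wiberg bond orders. The optimised structure has a bond order of 0.67 for N11-H11 at the saddle point and a bond order of 0.34 for N9-H9. Between the heavy atoms it has a bond order of 1.12 for C1-O6 and a bond order of 1.38 for O10-C5.

Now O6-H9. The product has an O6-H9 distance of 0.99 Å at the end of the path. The saddle point shows a bond order of 0.53 for O6-H9 in the transition state and an O6-H9 distance of 1.14 Å in the transition state. The forecast of 1.20 Å for O6-H9 is 0.06 Å longer than the calculated value.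

The remaining question is H11-O10. The product has H11-O10 measuring 1.00 Å at the path's end. In the computed saddle point there is a bond order of 0.22 for H11-O10 in the transition state and an H11-O10 distance of 1.46 Å in the transition state. The guess of 1.50 Å for H11-O10 is 0.04 Å longer than the calculated value. The potential imitates ωB97M-V in def2-TZVPD. One shift fitted to DFT on like steps lowered the energy of the saddle point by three tenths of a kcal/mol. Zero-point energy is not part of the electronic energies, while a hydrogen moves in this step.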